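What happens in `C[C:9](C)=[C:6]=O.CC(C)[C:2](C)=[C:8]=O>>CC(C)[C@:2]1(C)[C:6](=O)[C:9](C)(C)[C:8]1=O`, and how far apart do the barriers from two kinds of calculation lie for a step like this?

The step drawn here, read from left to right, is a [2+2] cycloaddition of two ketenes to a cyclobutane-1,3-dione.

Two bonds have to be made, C9-C8 and C6-C2, and none has to be broken outright. Each new bond joins a carbon of one ketene to a carbon of the other. In the same step, C9-C6 drops to a single bond and C2-C8 drops to a single bond; each of these is the carbon-carbon double bond of a ketene as drawn.

Now look at what sits on those atoms. In the ketene `C[C:9](C)=[C:6]=O`, C9 carries two methyl groups and is double-bonded to C6, and C6 is double-bonded to oxygen and bears nothing else. The ketene `C[C:2](=[C:8]=O)C(C)C` is built alike: C2 carries one methyl group and one isopropyl group and is double-bonded to C8, and C8 is double-bonded to oxygen.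

The pairing is crossed. C9, a carbon with two alkyl groups, bonds to C8, the oxygen-bearing carbon of the other ketene, and C2 bonds to C6 in the same way. No bond joins C9 to C2, and none joins C6 to C8. No atom is lost and no hydrogen moves.

The product `CC(C)[C:2]1(C)[C:6](=O)[C:9](C)(C)[C:8]1=O` has one new ring of four carbons, running C2, C6, C9, C8. C6 and C8 stand opposite each other as ketone carbons, each keeping its oxygen, while C9 and C2 each now bear two ring bonds and keep their own alkyl groups.

The geometries come from B3LYP-D3(BJ)/def2-SVP; the barriers, electronic energies in the gas phase, count from the separated molecules. At B3LYP/def2-SVP this step's barrier is 24.9 kcal/mol, at B3LYP-D3(BJ)/def2-SVP 15.5 kcal/mol: a move by -9.4 kcal/mol. Among the 99 steps of its class computed alike the median move is -6.1 kcal/mol; between -8.0 kcal/mol and -4.8 kcal/mol lie eight of ten: this step lies under the lower end of that span. The barrier at B3LYP/def2-SVP with the class's median added came within 1.9 kcal/mol of the barrier at B3LYP-D3(BJ)/def2-SVP in eight of ten or more of these steps: allow for as much on a next step of the class. For this step the sum did not come within the allowance: 18.8 kcal/mol, 3.3 kcal/mol from its barrier at B3LYP-D3(BJ)/def2-SVP; taken as it is, the barrier at B3LYP/def2-SVP misses that at B3LYP-D3(BJ)/def2-SVP by 9.4 kcal/mol; this step is one of the 99 steps counted.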